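Five atoms make up the ring in which the bonds change, and the drawing names them: `[CH2:5]=[S+:4][O-:2].c1ccc(C[C:7]#[CH:1])nc1>>c1ccc(C[C:7]2=[CH:1][CH2:5][S:4][O:2]2)nc1`. As drawn, from left to right, this step is a 1,3-dipolar cycloaddition of a sulfine (a thiocarbonyl oxide) to an alkyne. Take the left side atom by atom. C5 carries two hydrogens and is double-bonded to S4, and S4, with its positive charge, carries O2 with its negative charge. On the other partner, C1 is the terminal alkyne carbon, and C7 carries the methylene group that leads to the pyridine ring. Two bonds form: C5-C1 closes one side of the ring and O2-C7 closes the other. C5-S4 drops to a single bond. C1-C7 is a triple bond on the left of the arrow and a double bond on the right.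

What has to be known before anyone quotes a barrier for this step? How high is the saddle point between the two ends? From which point is that height counted? Does it stay put when the method changes and the structures do not? Does a surrounding continuum move it?

Each answer needs a yardstick. Here, energies are given in electronic energy at ωB97M-V/def2-TZVP//B3LYP-D3(BJ)/def2-SVP in the gas phase and a barrier is counted from the separated molecules, unless something else is named. For the saddle point the calculation gives a 20.7 kcal/mol barrier above the separated molecules, in electronic energy at ωB97M-V/def2-TZVP//B3LYP-D3(BJ)/def2-SVP in the gas phase.

Is the separated pair the right place to start counting? From the minimum at the reactant end of the path the same saddle point carries a 24.9 kcal/mol barrier above the complex of the two partners, in electronic energy at ωB97M-V/def2-TZVP//B3LYP-D3(BJ)/def2-SVP in the gas phase. How far apart do the two zeros lie at the level of the geometry? Counted from the complex of the two partners the barrier in electronic energy at B3LYP-D3(BJ)/def2-SVP in the gas phase is 7.9 kcal/mol higher than counted from the separated molecules. Keep basis-set superposition in mind: with a double-zeta basis, partners that sit close use each other's basis functions, so the complex and the saddle point both come out a few kcal/mol too low relative to the separated molecules.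

Now the method. Which number belongs to which functional and basis set, on unchanged structures? Side by side, with the saddle point and the minima on both sides kept as optimised at B3LYP-D3(BJ)/def2-SVP, the barrier in electronic energy above the separated molecules in the gas phase comes to 8.8 kcal/mol at B3LYP-D3(BJ)/def2-SVP, 8.5 kcal/mol at B3LYP-D3(BJ)/6-31G(d), 14.8 kcal/mol at M06-2X/6-311+G(d,p), 15.7 kcal/mol at PBE0-D3(BJ)/def2-TZVP and 20.7 kcal/mol at ωB97M-V/def2-TZVP. A sceptic wants each shift from the level of the geometry on its own. The first comparison stays within one functional: in electronic energy in the gas phase, the change from B3LYP-D3(BJ)/def2-SVP to B3LYP-D3(BJ)/6-31G(d)//B3LYP-D3(BJ)/def2-SVP moves the barrier, counted from the separated molecules, by 0.3 kcal/mol: the two values count as about the same. The second replaces functional and basis set: in electronic energy in the gas phase, the change from B3LYP-D3(BJ)/def2-SVP to M06-2X/6-311+G(d,p)//B3LYP-D3(BJ)/def2-SVP raises the barrier, counted from the separated molecules, by 6.0 kcal/mol. The third replaces them again: in electronic energy in the gas phase, the change from B3LYP-D3(BJ)/def2-SVP to PBE0-D3(BJ)/def2-TZVP//B3LYP-D3(BJ)/def2-SVP raises the barrier, counted from the separated molecules, by 6.9 kcal/mol.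

That leaves the continuum. Four shifts need checking, two continuum models for each of two solvents. For one solvent, the barrier, counted from the separated molecules, rises by 2.7 kcal/mol on the way from the gas phase into a conductor-like polarizable continuum model of acetonitrile, at B3LYP-D3(BJ)/def2-SVP, in electronic energy, and the barrier, counted from the separated molecules, rises by 1.6 kcal/mol on the way from the gas phase into the SMD (solvation model based on density) continuum model of acetonitrile, at B3LYP-D3(BJ)/def2-SVP, in electronic energy. For the second solvent, the barrier, counted from the separated molecules, rises by 1.5 kcal/mol on the way from the gas phase into a conductor-like polarizable continuum model of toluene, at B3LYP-D3(BJ)/def2-SVP, in electronic energy, and the barrier, counted from the separated molecules, moves by 0.7 kcal/mol on the way from the gas phase into the SMD (solvation model based on density) continuum model of toluene, at B3LYP-D3(BJ)/def2-SVP, in electronic energy: the two values count as about the same.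

Where, in the end, does the step lead? The step has a reaction energy of -49.2 kcal/mol between the minima at the two ends of the path, in electronic energy at ωB97M-V/def2-TZVP//B3LYP-D3(BJ)/def2-SVP in the gas phase. The path shows a reaction energy of -59.4 kcal/mol between the minima at the two ends of the path, in electronic energy at B3LYP-D3(BJ)/def2-SVP in the gas phase.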